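Look at the ring with me. You have `C[C:3]1=[CH:6][NH:8][C:2]1=O`, a ring of four atoms as drawn: C3, C6, N8 and C2. C3 carries a methyl group and is doubly bonded to C6. C6 carries one hydrogen. N8 carries a hydrogen too and sits next to the carbonyl carbon C2, whose oxygen stays outside the ring. The product is the open chain `[H]/[N:8]=[CH:6]\[C:3](C)=[C:2]=O`.

Which bonds must change? N8-C2 breaks, and that is the only bond cut. N8-C6 rises to a double bond. C3-C6 drops to a single bond. C2-C3 rises to a double bond, so C2 ends with two double bonds, one to C3 and one to its oxygen.

What would you say with the structures alone? A forecaster tried it. The forecaster pictured a four-electron electrocyclic opening, a single motion of twisting and stretching, and it reasoned that no intermediate would appear on the way. The forecaster thought that the open product should lie above the ring in energy, so the transition state should come past the midpoint. For the barrier, the forecaster argued that the loss of conjugation between N8 and C2 would add to the cost and that the release of tension in the small ring would offset it.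

Now walk the path from the ring toward the chain. Two conventions come with us: by bond order is meant the Wiberg bond order in the IAO basis, and energies are given in electronic energy at B3LYP-D3(BJ)/def2-SVP in the gas phase, unless something else is named, and a barrier is counted from the minimum at the reactant end of the path.

Keep your eye on the bond between nitrogen and the carbonyl carbon. In the calculation, at 25% of the stretch of the path in which the bonds change the electronic energy at B3LYP-D3(BJ)/def2-SVP in the gas phase is 9.9 kcal/mol above the minimum at the reactant end of the path, with N8-C2 at 1.72 Å (bond order 0.75).

Where is the top? Keep watching the same bond and move on along the path: at 65% of that stretch the energy is 25.9 kcal/mol, with N8-C2 at 2.09 Å (bond order 0.43). This point is the saddle point, where the reacting atoms form a ring of four atoms.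

How high is that, stated as a barrier? The path itself yields a barrier in electronic energy above the minimum at the reactant end of the path at B3LYP-D3(BJ)/def2-SVP in the gas phase that comes to 25.9 kcal/mol. A single-point energy on the same geometries gives a barrier in electronic energy above the minimum at the reactant end of the path at ωB97M-V/def2-TZVP//B3LYP-D3(BJ)/def2-SVP in the gas phase that comes to 28.5 kcal/mol.

On the height, then, the blind forecast of 30.0 kcal/mol for the barrier in electronic energy above the minimum at the reactant end of the path at B3LYP-D3(BJ)/def2-SVP in the gas phase was 4.1 kcal/mol too high. The blind forecast that the transition state would be late does not hold: judged by how far the bond changes have come, the transition state is central. As for the course of the path, the forecast that the path would run in one stage holds: the path has a single stage.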